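`[CH3:5][OH:4].CCC[N:1]=[C:7](C)C`

The imine carbon C7 carries two methyl groups and a double bond to N1, and N1 carries a propyl group. On the other partner, C5 bears O4, which holds H4, and H5 sits on C5 beside two further hydrogens. The step as drawn is `[CH3:5][OH:4].CCC[N:1]=[C:7](C)C>>[CH2:5]=[O:4].CCC[NH:1][CH:7](C)C`. As drawn, from left to right, this step is an uncatalysed transfer of two hydrogens from an alcohol to an imine. Two bonds form, H5-C7 and H4-N1, and two break, H5-C5 and O4-H4. C5-O4 rises to a double bond and C7-N1 drops to a single bond.

The forecaster reasoned that the two methyl groups on C7 would hinder delivery of H5 to that carbon. It reasoned that the bond from C5 to H5 would be stiff with no donating group on C5. The forecaster reasoned that both bonds to hydrogen would have to stretch in a constrained ring before the new bonds formed. It expected each of these costs to weigh on the barrier. For the overall energy, the forecaster reasoned that taking two hydrogens from the alcohol would be strongly uphill. It expected their addition to the imine to be downhill by a somewhat smaller amount, since an imine pi bond should be weaker than a carbonyl pi bond, but this inference was mistaken: a weaker pi bond would by itself make the addition more downhill, not less. On the forecaster's reasoning, the two halves should nearly cancel and leave the step uphill on balance.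

For the step itself, the level is ωB97M-V/def2-TZVP//B3LYP-D3(BJ)/def2-SVP in the gas phase and the energies are given in electronic energy, unless something else is named; a barrier is counted from the separated molecules. The calculation gives a barrier in electronic energy above the separated molecules at ωB97M-V/def2-TZVP//B3LYP-D3(BJ)/def2-SVP in the gas phase that comes to 28.6 kcal/mol. On the height of this climb, the blind forecast of 40.0 kcal/mol for the barrier in electronic energy above the separated molecules at ωB97M-V/def2-TZVP//B3LYP-D3(BJ)/def2-SVP in the gas phase was 11.4 kcal/mol too high.

Zero-point energy enters next, with a barrier in electronic energy with zero-point energy above the separated molecules at ωB97M-V/def2-TZVP//B3LYP-D3(BJ)/def2-SVP in the gas phase that comes to 28.1 kcal/mol. The enthalpy scale has a barrier in enthalpy above the separated molecules at ωB97M-V/def2-TZVP//B3LYP-D3(BJ)/def2-SVP in the gas phase that comes to 26.9 kcal/mol. The free energy of activation is the difference in Gibbs free energy between the saddle point and the separated molecules at a given temperature and standard state. The computed value is a barrier in free energy (harmonic, 1 atm) above the separated molecules at ωB97M-V/def2-TZVP//B3LYP-D3(BJ)/def2-SVP in the gas phase that comes to 40.7 kcal/mol. Grimme's treatment of the low modes yields a barrier in free energy (low modes after Grimme, 1 atm) above the separated molecules at ωB97M-V/def2-TZVP//B3LYP-D3(BJ)/def2-SVP in the gas phase that comes to 40.6 kcal/mol. A change of standard state brings a barrier in free energy (harmonic, 1 M) above the separated molecules at ωB97M-V/def2-TZVP//B3LYP-D3(BJ)/def2-SVP in the gas phase that comes to 38.8 kcal/mol. Both changes at once bring a barrier in free energy (low modes after Grimme, 1 M) above the separated molecules at ωB97M-V/def2-TZVP//B3LYP-D3(BJ)/def2-SVP in the gas phase that comes to 38.7 kcal/mol.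

The geometries can stay fixed while the method changes. On the geometries optimised at B3LYP-D3(BJ)/def2-SVP, the saddle point's and those of the minima on both sides, the barrier in electronic energy above the separated molecules in the gas phase comes to 17.8 kcal/mol at B3LYP-D3(BJ)/def2-SVP, 26.3 kcal/mol at B3LYP/6-31G(d), 28.8 kcal/mol at M06-2X/def2-TZVP and 28.6 kcal/mol at ωB97M-V/def2-TZVP. Each of two methods can then be laid beside the method of the geometry. Set against B3LYP-D3(BJ)/def2-SVP, B3LYP/6-31G(d)//B3LYP-D3(BJ)/def2-SVP raises the barrier, counted from the separated molecules, by 8.5 kcal/mol, both in electronic energy in the gas phase. Set against B3LYP-D3(BJ)/def2-SVP, M06-2X/def2-TZVP//B3LYP-D3(BJ)/def2-SVP raises the barrier, counted from the separated molecules, by 11.0 kcal/mol, both in electronic energy in the gas phase.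

Solvent shifts come last. Going from the gas phase to a conductor-like polarizable continuum model of acetonitrile at B3LYP-D3(BJ)/def2-SVP, in electronic energy, moves the barrier, counted from the separated molecules, by 1.0 kcal/mol, which counts as about the same, and going from the gas phase to the SMD (solvation model based on density) continuum model of acetonitrile at B3LYP-D3(BJ)/def2-SVP, in electronic energy, raises the barrier, counted from the separated molecules, by 1.1 kcal/mol. Going from the gas phase to a conductor-like polarizable continuum model of toluene at B3LYP-D3(BJ)/def2-SVP, in electronic energy, moves the barrier, counted from the separated molecules, by 0.7 kcal/mol, which counts as about the same, and going from the gas phase to the SMD (solvation model based on density) continuum model of toluene at B3LYP-D3(BJ)/def2-SVP, in electronic energy, moves the barrier, counted from the separated molecules, by 0.6 kcal/mol, which counts as about the same.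

The step leads on to formaldehyde and the amine. The path has a reaction energy of 10.0 kcal/mol in electronic energy between the minima at the two ends of the path at B3LYP-D3(BJ)/def2-SVP in the gas phase. It also has a reaction energy of 8.2 kcal/mol in electronic energy between the minima at the two ends of the path at ωB97M-V/def2-TZVP//B3LYP-D3(BJ)/def2-SVP in the gas phase. The step shows a reaction energy of 2.2 kcal/mol in electronic energy between the separate, relaxed molecules of the two sides at ωB97M-V/def2-TZVP//B3LYP-D3(BJ)/def2-SVP in the gas phase. The blind forecast of 3.0 kcal/mol for the reaction energy in electronic energy between the separate, relaxed molecules of the two sides at ωB97M-V/def2-TZVP//B3LYP-D3(BJ)/def2-SVP in the gas phase was 0.8 kcal/mol too high, which counts as a hit.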